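`CO[C:6](=[CH2:3])[O:2][CH2:5][C:9]#[C:1]Cc1ccccc1`

On the reactant side, a methoxy group and the oxygen O2 both sit on C6, whose remaining partner is the methylene end C3. Beyond O2 stands the methylene C5, joined to the alkyne C9-C1, and C1 bears a benzyl group. Drawn in full, the step is `CO[C:6](=[CH2:3])[O:2][CH2:5][C:9]#[C:1]Cc1ccccc1>>CO[C:6]([CH2:3][C:1](Cc1ccccc1)=[C:9]=[CH2:5])=[O:2]`. In this drawing C3-C1 forms and O2-C5 breaks, while C6-O2 rises to a double bond and C3-C6 drops to a single bond. The product carries the ester group on C6, and C1, C9 and C5 make up its allene. At the transition state the reacting atoms form a ring of six atoms.

The step drawn here, read from left to right, is a propargyl Claisen-type [3,3]-sigmatropic rearrangement to an allene.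

The forecaster reasoned that the methoxy group on C6 should raise the nucleophilicity of C3 and so lower the barrier. It reasoned that the benzyl group on C1 should slightly raise the barrier. The forecaster thought that the bending alkyne should partly offset the methoxy effect. It concluded that the barrier should lie where these effects balance. For the energy of reaction, the forecaster reasoned that gaining the ester carbonyl should be strongly favourable. Exchanging the triple bond for the allene was thought to be close to thermoneutral or slightly unfavourable. It expected the reaction to be clearly downhill overall.

The question now is how high the saddle point stands, and a height needs a reference. Unless the sentence names something else, read every energy as electronic energy at ωB97M-V/def2-TZVP on geometries from B3LYP-D3(BJ)/def2-SVP in the gas phase and every barrier as measured from the minimum at the reactant end of the path. On this footing the calculation finds a barrier of 21.9 kcal/mol above the minimum at the reactant end of the path, in electronic energy at ωB97M-V/def2-TZVP//B3LYP-D3(BJ)/def2-SVP in the gas phase. The blind forecast of 26.0 kcal/mol for the barrier in electronic energy above the minimum at the reactant end of the path at ωB97M-V/def2-TZVP//B3LYP-D3(BJ)/def2-SVP in the gas phase turned out 4.1 kcal/mol too high.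

That figure is one of several for the same saddle point. Zero-point energy enters with a barrier of 20.5 kcal/mol above the minimum at the reactant end of the path, in electronic energy with zero-point energy at ωB97M-V/def2-TZVP//B3LYP-D3(BJ)/def2-SVP in the gas phase. Enthalpy brings a barrier of 20.2 kcal/mol above the minimum at the reactant end of the path, in enthalpy at ωB97M-V/def2-TZVP//B3LYP-D3(BJ)/def2-SVP in the gas phase. The harmonic treatment of free energy yields a barrier of 21.8 kcal/mol above the minimum at the reactant end of the path, in free energy (harmonic, 1 atm) at ωB97M-V/def2-TZVP//B3LYP-D3(BJ)/def2-SVP in the gas phase. The treatment of low modes after Grimme places each vibration's entropy between that of a harmonic oscillator and that of a free rotor, closer to the rotor the softer the vibration, and it leaves zero-point energy and enthalpy harmonic. With that treatment the saddle point stands at a barrier of 21.2 kcal/mol above the minimum at the reactant end of the path, in free energy (low modes after Grimme, 1 atm) at ωB97M-V/def2-TZVP//B3LYP-D3(BJ)/def2-SVP in the gas phase. Changing the standard state brings a barrier of 21.8 kcal/mol above the minimum at the reactant end of the path, in free energy (harmonic, 1 M) at ωB97M-V/def2-TZVP//B3LYP-D3(BJ)/def2-SVP in the gas phase. For the low modes after Grimme, the same change brings a barrier of 21.2 kcal/mol above the minimum at the reactant end of the path, in free energy (low modes after Grimme, 1 M) at ωB97M-V/def2-TZVP//B3LYP-D3(BJ)/def2-SVP in the gas phase.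

The structures can also stay fixed while the method of the energy changes. Level after level on the same structures (the saddle point and the minima on both sides, from B3LYP-D3(BJ)/def2-SVP), the barrier in electronic energy above the minimum at the reactant end of the path in the gas phase reads 17.2 kcal/mol at B3LYP-D3(BJ)/def2-SVP, 18.2 kcal/mol at B3LYP/6-31G(d), 22.1 kcal/mol at ωB97X-D/def2-TZVP and 21.9 kcal/mol at ωB97M-V/def2-TZVP. Taken against the level of the geometry, from B3LYP-D3(BJ)/def2-SVP to B3LYP/6-31G(d)//B3LYP-D3(BJ)/def2-SVP the barrier, counted from the minimum at the reactant end of the path, moves by 1.0 kcal/mol: the two values count as about the same; both barriers are in electronic energy in the gas phase. From B3LYP-D3(BJ)/def2-SVP to ωB97X-D/def2-TZVP//B3LYP-D3(BJ)/def2-SVP the barrier, counted from the minimum at the reactant end of the path, rises by 4.9 kcal/mol; both barriers are in electronic energy in the gas phase.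

There remains the end of the path. The geometry's own level records a reaction energy that comes to -41.8 kcal/mol between the minima at the two ends of the path, in electronic energy at B3LYP-D3(BJ)/def2-SVP in the gas phase. The step closes with a reaction energy that comes to -41.1 kcal/mol between the minima at the two ends of the path, in electronic energy at ωB97M-V/def2-TZVP//B3LYP-D3(BJ)/def2-SVP in the gas phase. The blind forecast of -18.0 kcal/mol for the reaction energy in electronic energy between the minima at the two ends of the path at ωB97M-V/def2-TZVP//B3LYP-D3(BJ)/def2-SVP in the gas phase turned out 23.1 kcal/mol too high.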